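The bonds that change can be read from the labelled reaction `[H]/N=[CH:8]\[O:7]C.C[C:4]#[N:5]>>[H]/N=[CH:8]\[N:5]=[C:4](\C)[O:7]C`. A methyl formimidate, whose imine carbon carries a methoxy group, meets acetonitrile. In the product the nitrile nitrogen sits on the former imidate carbon and the methoxy oxygen on the former nitrile carbon. Thus C8-N5 forms, C4-O7 forms and C8-O7 breaks, and the reacting atoms make up a ring of four atoms at the transition state. In the calculation, at the reactant end of the path the two partners lie side by side in one complex.

Reactant end of the path, transition state, product end: in that order, the Wiberg orders (IAO basis, at B3LYP-D3(BJ)/def2-SVP) of the bonds that change: C8-N5 0.00, 0.39, 1.09; C4-O7 0.00, 0.45, 1.08; C8-O7 1.06, 0.51, 0.01; C4-N5 2.88, 2.32, 1.71. C8-O7 is the link between the methoxy oxygen and the formimidate carbon, and C8-N5 joins that same carbon to the nitrogen of acetonitrile; of the bonds that form or break, C8-O7, which breaks, has come furthest at the transition state, 53% of its change in bond order, and C8-N5, which forms, least, 36%. The synchronicity at the transition state is 0.90: it is counted only over the bonds that form or break (C8-N5, C4-O7 and C8-O7), not over those that only change their order, and 1 would mean that all of them have gone through the same share of their change in bond order. C4-O7 makes up 43% of the stretching of the three forming and breaking bonds in the transition state's imaginary mode (713i cm-1): the largest share.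

Again reactant end, transition state, product end of the path: the labelled atoms' IAO charges, at B3LYP-D3(BJ)/def2-SVP, in e: C8 0.21, 0.23, 0.12; O7 -0.34, -0.39, -0.32; C4 0.14, 0.26, 0.37; N5 -0.25, -0.35, -0.37. C4 is the nitrile carbon of acetonitrile, bonded to its methyl group and to N5 and, in the product, also to the methoxy oxygen O7; the largest shift toward positive charge among the labelled atoms on the way to the transition state is C4's: 0.12 e. Reactant end of the path, transition state, product end: in that order, the sum of the Wiberg orders of the changing bonds that end at one atom: C4 (C4-O7 and C4-N5): 2.88, 2.77, 2.79, the transition state's neither the lowest nor the highest of the three by as much as 0.10.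

For this exchange of the methoxy group between the two carbon atoms the calculation gives a 65.6 kcal/mol barrier in electronic energy above the separated molecules at ωB97M-V/def2-TZVP//B3LYP-D3(BJ)/def2-SVP in the gas phase.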